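`Clc1ccc(/[CH:8]=[CH:4]/[CH2:7][O:2][CH:6]=[CH2:1])cc1`

Student: When this allyl vinyl ether rearranges, where along the path do O2-C7 and C1-C8 change, and how high is the climb?

Tutor: Start with what the drawing shows. The reactant is `Clc1ccc(/[CH:8]=[CH:4]/[CH2:7][O:2][CH:6]=[CH2:1])cc1`. The oxygen O2 carries two carbon arms. One arm is a vinyl group, C6 joined by a double bond to the terminal methylene C1. The other arm starts at the methylene C7, runs to C4, and C4 is joined by a double bond to C8. On C8 sits a para-chlorophenyl ring. In the product, `Clc1ccc([C@H:8]([CH2:1][CH:6]=[O:2])[CH:4]=[CH2:7])cc1`, C8 still carries that ring, but it now also carries C1. So the list of changes can be read off directly. C1-C8 forms. O2-C7 breaks. C6-O2 rises to a double bond, which gives the aldehyde. C7-C4 rises to a double bond, which gives the terminal vinyl group. C1-C6 drops to a single bond, and C4-C8 drops to a single bond. At the transition state the reacting atoms form a ring of six atoms, in a chair shape.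

What would one say from the structures alone? A forecaster who saw no number reasoned as follows. The forecaster pictured a pericyclic shift of six electrons and expected it to pass without an intermediate. The forecaster reasoned that the loosening carbon-oxygen bond would leave an allylic system whose end at C8 should be stabilised by conjugation with the aryl ring. It reasoned that the breaking of the ether bond should therefore run ahead of the making of the carbon-carbon bond. The forecaster thought that a favourable trade of bonds would pull the transition state toward the reactant side, but it reasoned that the aryl group would pull it back toward the middle. For the barrier the forecaster expected the value that it thought usual for an unactivated substrate of this kind in a chair.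

Now walk the path. Two conventions come before the numbers: unless something else is named, an energy here is an electronic energy at B3LYP-D3(BJ)/def2-SVP in the gas phase, and a barrier is counted from the minimum at the reactant end of the path, and by bond order is meant the Wiberg bond order in the IAO basis.

Look at the two sigma bonds near the reactant end of the stretch: at 4% of the stretch of the path in which the bonds change the electronic energy at B3LYP-D3(BJ)/def2-SVP in the gas phase is 12.6 kcal/mol above the minimum at the reactant end of the path, with C1-C8 at 2.67 Å (bond order 0.05), O2-C7 at 1.52 Å (0.85).

Next, find the top. According to the calculation, the transition state lies at 41% of the stretch of the path in which the bonds change. The height there is a barrier of 26.1 kcal/mol in electronic energy above the minimum at the reactant end of the path at B3LYP-D3(BJ)/def2-SVP in the gas phase. A single-point energy on the same geometry gives a barrier of 31.8 kcal/mol in electronic energy above the minimum at the reactant end of the path at ωB97M-V/def2-TZVP//B3LYP-D3(BJ)/def2-SVP in the gas phase. As for the height, the blind forecast of 27.0 kcal/mol for the barrier in electronic energy above the minimum at the reactant end of the path at B3LYP-D3(BJ)/def2-SVP in the gas phase was 0.9 kcal/mol too high, which counts as a hit.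

At the top, compare the two sigma bonds with each other: O2-C7 is further along than C1-C8 at the transition state. The position of the summit has its own verdict: the blind forecast that the transition state would be central holds: judged by how far the bond changes have come, the transition state is central.

Now go past the top and look at the same two distances on the product side: at 73% of the stretch of the path in which the bonds change the electronic energy at B3LYP-D3(BJ)/def2-SVP in the gas phase is 15.7 kcal/mol above the minimum at the reactant end of the path, with C1-C8 at 2.00 Å (bond order 0.67), O2-C7 at 2.32 Å (0.10).

Your question about the sequence is settled by the halfway marks of the two bonds. In the computed path O2-C7 reaches half of its change at 34% of the stretch of the path in which the bonds change, while C1-C8 reaches half of its change at 57% of that stretch. The blind forecast that O2-C7 would change before C1-C8 along the path holds: along the path O2-C7 changes before C1-C8.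

What remains is the shape of the profile as a whole, where the forecast that the path would run in one stage holds: the path runs in one stage.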